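The groups at the reacting atoms can be read off the step as drawn: `N#Cc1cccc([C@@H:9]([CH:8]=[CH2:6])[S:2][C:7]#[N:3])c1>>N#Cc1cccc(/[CH:9]=[CH:8]/[CH2:6][N:3]=[C:7]=[S:2])c1`. The step drawn here, read from left to right, is a [3,3]-sigmatropic rearrangement of an allylic cyanate or thiocyanate to an isocyanate or isothiocyanate. The reactant, `[CH2:6]=[CH:8][C@@H:9]([S:2][C:7]#[N:3])c1cccc(C#N)c1`, is an allylic thiocyanate. Its carbon C9 carries one hydrogen, a benzene ring with a cyano group meta to C9, a vinyl group made up of C8 and the terminal methylene carbon C6, and the sulfur S2. S2 is bonded on its other side to C7, and C7 is triple-bonded to the terminal nitrogen N3. The product, `N#Cc1cccc(/[CH:9]=[CH:8]/[CH2:6][N:3]=[C:7]=[S:2])c1`, is an allylic isothiocyanate. Its terminal group is a chain of N3, C7 and S2, with C7 doubly bonded to both neighbours, and N3 is attached to the methylene carbon C6. On the product side, N3-C6 is the new bond, and S2-C9 is lost. C8-C6 drops to a single bond. C9-C8 rises to a double bond, drawn trans, with the benzene ring on C9 and the methylene carbon on C8. C7-S2 rises to a double bond. N3-C7, triple in the reactant, is drawn double in the product. C9 is a stereocentre in the reactant and an alkene carbon in the product. Electronic energies in the gas phase are used throughout; both levels are run on one set of geometries, from B3LYP-D3(BJ)/def2-SVP; reaction energies are differences between the reactant and the product, each at its lowest located minimum. The reaction energy of this step is -17.7 kcal/mol at B3LYP-D3(BJ)/def2-SVP, -8.7 kcal/mol at ωB97M-V/def2-TZVP: a shift of +9.0 kcal/mol. For this class (378 counted steps), the median shift is +5.6 kcal/mol, with eight of ten between +2.3 kcal/mol and +8.8 kcal/mol; among those counted, this step lies over that span. As to a further step of the class, its reaction energy at B3LYP-D3(BJ)/def2-SVP plus 5.6 kcal/mol stands for the one at ωB97M-V/def2-TZVP; the margin is 3.3 kcal/mol (how far the span above reaches from its median); what the margin covers is the shift's spread among the counted steps, not the error of either level. On this step: -17.7 kcal/mol plus 5.6 kcal/mol gives -12.1 kcal/mol, where ωB97M-V/def2-TZVP gives -8.7 kcal/mol; the difference, 3.4 kcal/mol, is outside the margin.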